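`CC/[C:4](N)=[NH+:5]/[CH-:1]O.C[CH3:7]`

In the charged reactant, C4 carries an ethyl group and an amino group and is double-bonded to N5, which bears one hydrogen and a formal positive charge; N5 is also bonded to C1, which bears one hydrogen, a hydroxyl group and a formal negative charge. The other reactant is ethane, in which C7 bears H7 and a methyl group. The step as drawn is `CC/[C:4](N)=[NH+:5]/[CH-:1]O.C[CH3:7]>>CC[CH:4](N)[NH:5][CH:1](O)[CH2:7]C`. The bonds that change in this step: a carbon-carbon bond forms, a carbon-hydrogen bond forms, a carbon-hydrogen bond breaks and a carbon-nitrogen double bond becomes a single bond; the members of its class, steps that start from two molecules, drawn from a public data set and recomputed here, share this pattern. Of a structure only the changing bonds, and which of them have an atom in common, decide on membership; 10 non-hydrogen atoms is the largest member's size. The reacting atoms of the charged reactant form the chain C4, N5, C1, with the two formal charges on neighbouring atoms, N5 and C1. Ethane is split across the two ends of this chain. C7-H7 breaks, C1-C7 forms at one end, and C4-H7 forms at the other end. C4-N5 drops to a single bond. The product is an open chain with no formal charge: C4 now bears the former H7 in addition to its amino and ethyl groups, C1 bears the new ethyl group attached through C7 in addition to its hydroxyl group, and N5 is a neutral amine nitrogen that links C4 and C1. Electronic energies in the gas phase, barriers from the separated molecules; both levels on geometries from B3LYP-D3(BJ)/def2-SVP. This step's barrier reads 30.2 kcal/mol at B3LYP-D3(BJ)/def2-SVP and 32.2 kcal/mol at ωB97M-V/def2-TZVP, a move by +2.0 kcal/mol. Its class, 78 steps computed alike, has a median of +3.1 kcal/mol for that change, with eight of ten from +1.0 kcal/mol to +6.3 kcal/mol: this step lies inside that span. A median move of +3.1 kcal/mol is less than the scatter around it: the allowance counts for more than the median; what carries over to a next step computed alike is the barrier at B3LYP-D3(BJ)/def2-SVP plus the class's median, with an allowance of 3.2 kcal/mol, as an estimate of the barrier at ωB97M-V/def2-TZVP: eight of ten or more of the counted steps lay inside. With nothing added this step's barriers at B3LYP-D3(BJ)/def2-SVP and at ωB97M-V/def2-TZVP lie 2.0 kcal/mol apart; once the median is added the distance is 1.1 kcal/mol (the sum: 33.3 kcal/mol): within the allowance. The 78 steps counted include this step.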